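`FC(F)[CH2:3][OH:7].C[C:9](C)=[N:4]c1cccnc1`

Notes for later, on this step. C3 carries the hydroxyl group O7-H7, the hydrogen H3 and a difluoromethyl group. C9 carries two methyl groups and a double bond to N4, and N4 carries a pyridine ring.

As drawn: `FC(F)[CH2:3][OH:7].C[C:9](C)=[N:4]c1cccnc1>>FC(F)[CH:3]=[O:7].C[CH:9](C)[NH:4]c1cccnc1`.

As drawn, from left to right, this step is an uncatalysed transfer of two hydrogens from an alcohol to an imine.

Reading the two sides against each other: H3-C9 forms and H7-N4 forms, while H3-C3 breaks and O7-H7 breaks. C3-O7 rises to a double bond and C9-N4 drops to a single bond.

The forecaster reasoned that the difluoromethyl group should make C3 a poor source of hydride. It reasoned that the pyridine ring should lower the basicity of N4. With neither metal nor acid present, the forecaster expected a barrier toward the upper end for transfers between neutral molecules. The forecaster reasoned that H7 should stay on O7 until negative charge builds on N4, and that this charge should appear only as H3 lands on C9. It expected H3-C3 to change before O7-H7, with the proton transfer completing afterwards. That order would give a path in two stages, with a central transition state.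

Now the path itself. The level is B3LYP-D3(BJ)/def2-SVP in the gas phase, the energies are given in electronic energy and a barrier is counted from the complex of the two partners, unless something else is named. By bond order is meant the Wiberg bond order in the IAO basis, by charge the IAO charge.

Where does the transition state lie? The transition state lies at 39% of the stretch of the path in which the bonds change. For the four bonds around H3 and H7, the point at 39% of the stretch of the path in which the bonds change has an electronic energy at B3LYP-D3(BJ)/def2-SVP in the gas phase of 30.3 kcal/mol above the complex of the two partners, with 1.52 Å for H3-C9 (bond order 0.31), 1.08 Å for H7-N4 (0.71), 1.26 Å for H3-C3 (0.59), 1.55 Å for O7-H7 (0.18).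

The climb to this saddle comes out as a 37.3 kcal/mol barrier in electronic energy above the complex of the two partners at ωB97M-V/def2-TZVP//B3LYP-D3(BJ)/def2-SVP in the gas phase. Beside it stands a 30.3 kcal/mol barrier in electronic energy above the complex of the two partners at B3LYP-D3(BJ)/def2-SVP in the gas phase. The blind forecast of 36.0 kcal/mol for the barrier in electronic energy above the complex of the two partners at B3LYP-D3(BJ)/def2-SVP in the gas phase was 5.7 kcal/mol too high.

On position along the way, the blind forecast that the transition state would be central holds: the four forming and breaking bonds have made 56% of their change in bond order at the transition state, on average: by that measure (under 40% early, over 60% late) it is central; where it lies on the way, in per cent of the stretch, is another measure.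

Do the bonds change together or one after the other? The blind forecast that H3-C3 would change before O7-H7 along the path does not hold: along the path O7-H7 changes before H3-C3. Along the path O7-H7 and H7-N4 change together. Along the path H7-N4 changes before H3-C3. In numbers, O7-H7 reaches half of its change at 27% of the stretch of the path in which the bonds change. Likewise H3-C3 reaches half of its change at 44% of that stretch.

For the shape of the whole path, the blind forecast that the path would run in two stages does not hold: the path has a single stage.

Turn now to the former H3 on C9 and the former H7 on N4: the point at 98% of the stretch of the path in which the bonds change has an electronic energy at B3LYP-D3(BJ)/def2-SVP in the gas phase of 15.1 kcal/mol above the complex of the two partners, with 1.12 Å for H3-C9 (bond order 0.84), 1.02 Å for H7-N4 (0.88), 1.87 Å for H3-C3 (0.07), 2.04 Å for O7-H7 (0.03).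

The point at 98% of that stretch is not the path's end: its energy stands 5.3 kcal/mol above the minimum at the product end of the path.

The step comes with a reaction energy that comes to 9.8 kcal/mol in electronic energy between the minima at the two ends of the path at B3LYP-D3(BJ)/def2-SVP in the gas phase.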